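`Br[C:6]#[N+:2][O-:1].[CH2:9]=[S:5]`

Five atoms make up the ring in which the bonds change here: O1, N2, C6, S5 and C9, in `Br[C:6]#[N+:2][O-:1].[CH2:9]=[S:5]>>Br[C:6]1=[N:2][O:1][CH2:9][S:5]1`. Take the left molecule. It's a nitrile oxide: C6 carries a bromine atom and a triple bond to N2, N2 has the formal positive charge, and O1, bonded to N2, has the formal negative charge. The right molecule is thioformaldehyde: C9 is a methylene end, double-bonded to S5, and S5 has nothing else on it. That bromine on C6 is the one substituent on either partner; everything else on the reacting atoms is the two hydrogens of C9. Now the changes. Two bonds form: C6-S5 joins the sulfur to the nitrile carbon, and O1-C9 joins the oxide oxygen to the methylene carbon. C6-N2 drops to a double bond and S5-C9 drops to a single bond. New in the product: a five-membered ring with no formal charges, bromine on its carbon C6, and the methylene C9 now sitting between O1 and S5. We have computed 34 reactions of this reaction's class ourselves and counted them into a card (a summary in numbers, counted over reactions of one class); as drawn, each of them is a 1,3-dipolar cycloaddition of a nitrile oxide to a thiocarbonyl group; they all pair a nitrile oxide with thioformaldehyde, a thioaldehyde whose thioformyl group stands on a saturated carbon or an aromatic ring, or a thioketone; they have 5 to 10 non-hydrogen atoms in all. Energies are electronic energies at ωB97M-V/def2-TZVP//B3LYP-D3(BJ)/def2-SVP in the gas phase; a barrier counts from the separated molecules. Half of the card's barriers lie under 2.5 kcal/mol, half over it; the middle eight tenths reach from 0.9 kcal/mol to 5.2 kcal/mol. The card checks itself: one member is left out and estimated by the median of the rest, and so each in turn; the mean miss is 1.2 kcal/mol, and 79% of the members are met within two kcal/mol. For this reaction, left out of the count, the card says 2.6 kcal/mol. Calculated, this reaction's barrier is 0.9 kcal/mol. Against the card's middle eight tenths this barrier lies at the span's lower edge, within 0.1 kcal/mol of that end. The estimate missed by 1.7 kcal/mol, too high; that is larger than the card's mean error of 1.2 kcal/mol. At the saddle point, C6-S5 measures 2.45 Å to 2.55 Å in eight of ten of the card's reactions, 2.49 Å by the card's estimate and 2.55 Å in the calculation; O1-C9 measures 2.28 Å to 2.46 Å in eight of ten of the card's reactions, 2.36 Å by the card's estimate and 2.36 Å in the calculation.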